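A: In `c12c(c(cc(C)n2)C)nc(n1Cc1c[c:7]c(c(c1)[N+]([O-])=O)OC[CH:8]=[CH2:5])CC>>C(c1cc(c2[c:7](c1)[CH2:5][CH:8]CO2)[N+](=O)[O-])n1c(CC)nc2c1nc(C)cc2C` the bond to make is C5-C7, and as drawn no bond breaks. C5-C8 becomes a single bond.

B: Where do those atoms sit?

A: C7 is the radical carbon of the benzene ring, and it neighbours the carbon that bears the oxygen. C5 is the terminal methylene of the allyl group, and C8 is the inner alkene carbon.

B: Which atoms make up the new ring?

A: C7, the oxygen-bearing ring carbon, the oxygen, the allyl methylene, C8 and C5. The drawing shows an attack of an aryl radical on an allyl group that closes a six-membered ring.

B: What else stands on the benzene ring?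

A: The other neighbour of the oxygen-bearing carbon carries a nitro group. Opposite the oxygen, a methylene links the ring to the fused heterocycle with the ethyl group.

B: How far apart are C5 and C7 in the transition state, and how long is C5-C8 there?

A: The computed structure has a C5-C7 distance of 2.32 Å at the transition state and a C5-C8 distance of 1.34 Å in the transition structure.

B: And the reactant?

A: The calculation shows C5-C8 of length 1.32 Å at the reactant end.

B: And the product? As drawn, its radical centre is C8.

A: The product has C5-C7 at 1.51 Å at the end of the path and a C5-C8 distance of 1.48 Å in the path's last minimum.

B: How high is the barrier?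

A: For the energies, values are gas-phase free energy (Grimme's treatment of low modes, 1 atm and 298 K), measured from the reactant-side minimum. The source of both energies and geometries is OrbMol v2, which is a neural network potential. This step has a barrier of 8.0 kcal/mol. The barrier rests on a single initial conformer.

B: And the balance between the two sides?

A: The step comes with a -37.0 kcal/mol reaction energy, from start to end of the path. The potential imitates ωB97M-V with def2-TZVPD.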